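How high is the pass in the step `c1cc([C:1]2=[CH:4][CH:8]=[CH:5][C@@H:3]2[SiH3:7])co1>>c1cc([C:1]2=[CH:3][C@@H:5]([SiH3:7])[CH:8]=[CH:4]2)co1`, and what does the structure at its top look like?

Begin by reading the left side. You have a five-membered carbon ring that runs C1, C4, C8, C5, C3 and closes back on C1. Its double bonds are C1-C4 and C8-C5. C3 is the one saturated ring carbon, and it holds a hydrogen and the silyl group through Si7. What sits next to the reacting atoms? C1, a neighbour of C3, carries the furan ring, and C5 is the other neighbour of C3. Now read the right side. Si7 stands on C5, and the double bonds are C1-C3 and C8-C4. The ring still has five members and two double bonds, with the furan ring still on C1.

The step drawn here, read from left to right, is a [1,5]-sigmatropic shift of a silyl group around a cyclopentadiene ring.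

Which bonds have to change? Si7-C5 forms and Si7-C3 breaks. Around the ring, C3-C1 rises to a double bond, and so does C8-C4, while C5-C8 drops to a single bond, and so does C4-C1.

What are the carbon-silicon distances? At the two ends of the path, the calculation has an Si7-C3 distance of 1.92 Å at the reactant end of the path and an Si7-C5 distance of 1.92 Å at the product end of the path. Now go to the top of the path. Si7-C5 at the transition state, 2.14 Å, and Si7-C3, 2.15 Å, are about the same.

How far has each bond come there? Charges are IAO charges and bond orders are Wiberg bond orders in the IAO basis. You can read a bond order of 0.44 for Si7-C5 at the transition state and a bond order of 0.43 for Si7-C3. Si7-C5 has made 52% of its change in bond order, and Si7-C3 has made 50% of its change in bond order. On average the two forming and breaking bonds stand at 51% of their change in bond order.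

What about the ring bonds? The transition state has a bond order of 1.30 for C3-C1 and a bond order of 1.47 for C8-C4. Beside these stand a bond order of 1.32 for C5-C8 and a bond order of 1.37 for C4-C1.

Does charge move on the two carbons that trade the silyl group? For the carbon it leaves, you have -0.35 e on C3 at the reactant end of the path, then -0.25 e on C3 at the transition state. For the carbon it reaches, you have -0.16 e on C5 at the reactant end of the path, then -0.25 e on C5 at the transition state.

Where does this structure lie between the two ends? The transition state is central, and the path runs in one stage.

Now you can return to the opening question and ask what the crossing costs. Here the level is B3LYP-D3(BJ)/def2-SVP in the gas phase, energies are told in electronic energy and a barrier is measured from the minimum at the reactant end of the path, save where something else is named. The calculation gives a barrier that comes to 14.8 kcal/mol in electronic energy above the minimum at the reactant end of the path at B3LYP-D3(BJ)/def2-SVP in the gas phase. And where does the step end? The path closes with a 0.7 kcal/mol reaction energy in electronic energy between the minima at the two ends of the path at B3LYP-D3(BJ)/def2-SVP in the gas phase.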